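Here is the molecule: `O=S(=O)(Nc1ncns1)c1cc(F)c(O[CH2:6][C@@H:7]2[C@@H:4]([c:3]3ccc(Cl)cc3)[NH:1][CH2:5][CH2:8][O:9]2)cc1F` Starting at the far end, a thiadiazole ring hangs on the nitrogen of a sulfonamide, and the sulfur of that group sits on a benzene ring carrying fluorines. An ether oxygen on that benzene ring leads to the methylene C6, and C6 is bonded to C7, which is where things get interesting. Walking on from C7, we reach C4, which holds the chlorophenyl group through C3, then N1 with its H1, then C5, C8 and O9, which bonds back to C7. That ring, C7-C4-N1-C5-C8-O9, is the moving part. What happens here is a morpholine ring moving out of its chair. In the chair, C6 on C7 is equatorial, C3 on C4 is equatorial and H1 on N1 is axial. A neural network potential named OrbMol v2 supplied both energies and geometries.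

The forecaster saw oxygen O9 and nitrogen N1 set across from each other, with carbon-oxygen and carbon-nitrogen bonds shorter than carbon-carbon bonds and fewer axial hydrogens on those atoms, and judged torsional strain and cross-ring contacts slightly softer than in the all-carbon ring. The passage still looked like that ring's inversion, with the cost coming from forcing a half-chair-like arrangement of nearly eclipsed bonds, most likely around C7-C4 or C5-C8. The aryloxymethyl arm at C6 and the chlorophenyl group at C3 sat roughly gauche to each other, and the forecaster mistakenly thought that flattening the C7-C4 torsion would have pushed them toward eclipsing each other (it moves these trans groups apart, each toward eclipsing a hydrogen), and so had the ring pucker mainly through the less hindered side at C5-C8 and N1, for a little added strain over the unsubstituted ring. In the twist-boat both groups could stay pseudo-equatorial, so no severe axial penalty seemed likely. H1 started axial, the less favourable place, and the forecaster thought the twist could relieve that a little while the aryl ring and the flexible arm adjusted to soften contacts. The call came out as a moderate barrier, a twist-boat well above the chair, and a shallow way back.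

Now to what the run gave. The two minima are a chair and a twist-boat. The potential was built to copy ωB97M-V/def2-TZVPD. The ring's puckering amplitude moves from 0.52 Å through 0.54 Å in the transition structure to 0.73 Å. The total of the bond angles around N1 reads 331° in the transition state, against about 335° in the chair and about 330° in the twist-boat. Energies are gas-phase electronic energy, counted from the starting form. The path takes a climb of 9.1 kcal/mol to the saddle point. A single starting conformer underlies the barrier. The guess for the barrier, 10.5 kcal/mol, came out 1.4 kcal/mol too high. The second minimum sits 5.0 kcal/mol above the first. The guess for end minus start, 6.3 kcal/mol, came out 1.3 kcal/mol too high. That leaves a barrier of 4.1 kcal/mol for the way back. Other ways out of this chair, and the other chair, were not computed.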